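The step as drawn is `O=[C:1]=[CH:7]/[CH:3]=[C:4](/c1cccc(Cl)c1)[CH:9]=[CH2:8]>>O=[C:1]1[CH2:8][CH:9]=[C:4](c2cccc(Cl)c2)[CH:3]=[CH:7]1`. The chain runs C1, C7, C3, C4, C9, C8. C1 is the ketene carbon and carries the oxygen. C4, in the middle of the chain, carries the chlorophenyl group and the vinyl group, whose methylene end is C8. C1 and C8 stand at the two ends of the chain, so a ring closes between them.

The new bond is C1-C8. C1-C7, C3-C4 and C9-C8 each drop to a single bond, while C7-C3 and C4-C9 each rise to a double bond. The product holds a six-membered ring.

As drawn, from left to right, this step is a six-electron ring closure of a dienylketene to a cyclohexa-2,4-dienone.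

How high is the barrier of this step? Does one saddle point carry one number, or several? The first answer needs a stated convention. What follows is electronic energy at ωB97M-V/def2-TZVP on geometries from B3LYP-D3(BJ)/def2-SVP in the gas phase wherever nothing else is named, with each barrier counted from the minimum at the reactant end of the path. On that footing the saddle point stands at a 10.7 kcal/mol barrier in electronic energy above the minimum at the reactant end of the path at ωB97M-V/def2-TZVP//B3LYP-D3(BJ)/def2-SVP in the gas phase.

What happens to that number when the vibrations of the molecule enter? Zero-point energy comes in at the start, and the result is a 10.6 kcal/mol barrier in electronic energy with zero-point energy above the minimum at the reactant end of the path at ωB97M-V/def2-TZVP//B3LYP-D3(BJ)/def2-SVP in the gas phase. Beside it stands the matching shift: going from electronic energy to electronic energy with zero-point energy at B3LYP-D3(BJ)/def2-SVP in the gas phase moves the barrier, counted from the minimum at the reactant end of the path, by 0.1 kcal/mol, which counts as about the same.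

What does enthalpy make of the same saddle point? The calculation places it at a 9.9 kcal/mol barrier in enthalpy above the minimum at the reactant end of the path at ωB97M-V/def2-TZVP//B3LYP-D3(BJ)/def2-SVP in the gas phase. Going from electronic energy to enthalpy at B3LYP-D3(BJ)/def2-SVP in the gas phase moves the barrier, counted from the minimum at the reactant end of the path, by 0.8 kcal/mol, which counts as about the same.

Next comes the quantity that enters the rate constant of a step, the height of the saddle point once the thermal terms of the molecule are counted.

For this molecule the harmonic treatment yields an 11.8 kcal/mol barrier in free energy (harmonic, 1 atm) above the minimum at the reactant end of the path at ωB97M-V/def2-TZVP//B3LYP-D3(BJ)/def2-SVP in the gas phase. Going from electronic energy to free energy (harmonic, 1 atm) at B3LYP-D3(BJ)/def2-SVP in the gas phase raises the barrier, counted from the minimum at the reactant end of the path, by 1.1 kcal/mol.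

Does the handling of the low modes matter here? Their treatment after Grimme brings an 11.5 kcal/mol barrier in free energy (low modes after Grimme, 1 atm) above the minimum at the reactant end of the path at ωB97M-V/def2-TZVP//B3LYP-D3(BJ)/def2-SVP in the gas phase. Going from electronic energy to free energy (low modes after Grimme, 1 atm) at B3LYP-D3(BJ)/def2-SVP in the gas phase moves the barrier, counted from the minimum at the reactant end of the path, by 0.8 kcal/mol, which counts as about the same.

And the standard state? With the harmonic treatment, the other standard state brings an 11.8 kcal/mol barrier in free energy (harmonic, 1 M) above the minimum at the reactant end of the path at ωB97M-V/def2-TZVP//B3LYP-D3(BJ)/def2-SVP in the gas phase. With the Grimme treatment, it brings an 11.5 kcal/mol barrier in free energy (low modes after Grimme, 1 M) above the minimum at the reactant end of the path at ωB97M-V/def2-TZVP//B3LYP-D3(BJ)/def2-SVP in the gas phase.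

What remains if the geometries stay fixed and only the method for the energy changes? The barrier in electronic energy above the minimum at the reactant end of the path in the gas phase, always with the saddle point and the minima on both sides as optimised at B3LYP-D3(BJ)/def2-SVP, comes to 6.8 kcal/mol at B3LYP-D3(BJ)/def2-SVP, 9.6 kcal/mol at M06-2X/6-31G(d), 10.8 kcal/mol at M06-2X/def2-TZVP and 10.7 kcal/mol at ωB97M-V/def2-TZVP. Each step away from the geometry's own level has its own shift. In electronic energy in the gas phase, the change from B3LYP-D3(BJ)/def2-SVP to M06-2X/6-31G(d)//B3LYP-D3(BJ)/def2-SVP raises the barrier, counted from the minimum at the reactant end of the path, by 2.8 kcal/mol. For the triple-zeta basis, in electronic energy in the gas phase, the change from B3LYP-D3(BJ)/def2-SVP to M06-2X/def2-TZVP//B3LYP-D3(BJ)/def2-SVP raises the barrier, counted from the minimum at the reactant end of the path, by 4.0 kcal/mol.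

Where does the step lead, once the ring has closed?

The step has a -28.2 kcal/mol reaction energy in electronic energy between the minima at the two ends of the path at B3LYP-D3(BJ)/def2-SVP in the gas phase.

The step has a -28.7 kcal/mol reaction energy in electronic energy between the minima at the two ends of the path at ωB97M-V/def2-TZVP//B3LYP-D3(BJ)/def2-SVP in the gas phase.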